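`Br/[CH:6]=[CH:2]/[CH:7]=[CH2:3].N#C/[CH:8]=[CH:1]/Cl`

Bonds to make: C3-C8 and C6-C1, in `Br/[CH:6]=[CH:2]/[CH:7]=[CH2:3].N#C/[CH:8]=[CH:1]/Cl>>N#C[C@H:8]1[CH2:3][CH:7]=[CH:2][C@@H:6](Br)[C@@H:1]1Cl`. The step drawn here, read from left to right, is a Diels-Alder reaction. On the left stands a brominated diene, the four-carbon chain C6, C2, C7, C3, with double bonds at C6-C2 and C7-C3. Bromine sits on C6 and C3 is a methylene end; the bromine and C7 are drawn trans across the C6-C2 double bond. Its partner is a two-carbon alkene with the cyano group on C8 and chlorine on C1, those two groups drawn trans across the C8-C1 double bond. On the right stands a single molecule, a six-membered carbocycle. C3-C8 ties the methylene end to the cyano-bearing carbon, and C6-C1 ties the bromine-bearing carbon to the chlorine-bearing carbon. No bond goes away entirely: C3-C7, C2-C6 and C8-C1 each drop to a single bond, and C7-C2 rises to a double bond, the one alkene of the product. C3 is now a ring methylene, while C8, C6 and C1 are drawn as stereocentres, each with one hydrogen and its own substituent. The geometries come from B3LYP-D3(BJ)/def2-SVP and stay the same at both levels; electronic energies in the gas phase are used throughout; reaction energies are differences between the separate, relaxed molecules of the two sides. From M06-2X/def2-TZVP to ωB97M-V/def2-TZVP this step's reaction energy goes from -44.7 kcal/mol to -47.3 kcal/mol; that is a shift of -2.6 kcal/mol. For this class (4,069 counted steps), the shift has a median of -2.7 kcal/mol, eight of ten from -4.1 kcal/mol to -1.8 kcal/mol; this step is among those counted and lies inside that span. With a further step of this class in hand, take 2.7 kcal/mol off the value at M06-2X/def2-TZVP, and the result estimates its reaction energy at ωB97M-V/def2-TZVP, give or take 1.4 kcal/mol, that span's farthest reach from its median; such a margin covers the move from one level to the other and says nothing of the error left at the second. This step by the rule: -44.7 kcal/mol less 2.7 kcal/mol comes to -47.4 kcal/mol, where ωB97M-V/def2-TZVP gives -47.3 kcal/mol; the difference, 0.1 kcal/mol, is inside the margin.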